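Here is the step as drawn, and I want you to read off the groups on the reacting atoms: `C=[C:6]1[O:4][C:8](=O)N[N:3]1C>>C[N:3]1N[C:8]1=O.C=[C:6]=[O:4]`. What sits on them? N3 bears a methyl group, C6 bears a methylene end through a double bond, and C8 bears a carbonyl oxygen. A class here gathers steps in which the same bonds change; in this step a carbon-nitrogen bond forms, a carbon-nitrogen bond breaks, a carbon-oxygen bond breaks and a carbon-oxygen single bond becomes a double bond; its fellow members are steps that start from one molecule, from two public data sets, recomputed here. Membership goes by the changing bonds and by which of them share an atom, not by what else the molecule bears; the largest member has 10 non-hydrogen atoms. Now take the reactant as a whole. It is a single ring of five atoms, and the ring runs C6, O4, C8, a nitrogen with its hydrogen, N3 and back to C6. All four reacting atoms lie in that ring, with O4 between C6 and C8. Which bonds change? N3-C8 forms. C8-O4 breaks, and N3-C6 breaks. C6-O4 rises to a double bond. At the saddle point N3, C8, O4 and C6 form a ring of four atoms. How many molecules come out of the one reactant? Two. The new ring has three atoms: N3, C8 and the nitrogen between them. C6 and O4 leave as ketene, with C6 now double-bonded on both sides. Counted from the minimum at the reactant end of the path: electronic energies, gas phase, geometries from B3LYP-D3(BJ)/def2-SVP throughout. This step's barrier is 67.9 kcal/mol at B3LYP/def2-SVP and 67.1 kcal/mol at B3LYP-D3(BJ)/def2-SVP: it moves by -0.8 kcal/mol. Among the 128 steps of its class computed alike the median move is -0.9 kcal/mol; between -2.0 kcal/mol and -0.4 kcal/mol lie eight of ten: this step lies inside that span. The class moves by -0.9 kcal/mol in the median, by less than its allowance; on a single step the median may help or not; for a next step of this class computed alike, add the class's median to its barrier at B3LYP/def2-SVP and allow 1.1 kcal/mol either way for the barrier at B3LYP-D3(BJ)/def2-SVP: it held in eight of ten or more of these steps. With nothing added this step's barriers at B3LYP/def2-SVP and at B3LYP-D3(BJ)/def2-SVP lie 0.8 kcal/mol apart; the sum with the median, 67.0 kcal/mol, is 0.1 kcal/mol off, within the allowance. The 128 steps counted include this step.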